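`COC[C:6]1=[CH:3][C@H:5](c2ccccc2)[S:8](=O)(=O)[CH2:1]1>>COC[C:6](/[CH:3]=[CH:5]\c1ccccc1)=[CH2:1].O=[S:8]=O`

`O=C(C(F)(F)F)[C:6]1=[CH:3][C@H:5](c2ccccc2)[S:8](=O)(=O)[CH2:1]1>>O=C(C(F)(F)F)[C:6](/[CH:3]=[CH:5]\c1ccccc1)=[CH2:1].O=[S:8]=O`

One class holds both reactions shown: taken from left to right as drawn, either one is a cheletropic loss of sulfur dioxide from a 3-sulfolene to a diene.

The methoxymethyl member and the trifluoroacetyl member share one frame: a five-membered ring that holds a sulfur atom with two oxo groups, a carbon-carbon double bond and a carbon bearing a phenyl group. In the labelled drawings the ring runs C1, S8, C5, C3, C6 and back to C1. C1 is a methylene carbon, C5 carries the phenyl group and one hydrogen, C3 carries one hydrogen, and C6 carries the side group. The left-hand side of each reaction is this one molecule. The right-hand side is two molecules: an open-chain diene, and sulfur dioxide, which holds S8 and its two oxygen atoms. C5-S8 and C1-S8 break, so the ring is gone and S8 has no bond to carbon on the right-hand side. C5-C3 rises to a double bond. C6-C1 rises to a double bond. C3-C6 drops to a single bond. The diene chain reads C1, C6, C3, C5. The one group changed is the side group on C6: a methoxymethyl group in the methoxymethyl member, joined through its methylene carbon, and a trifluoroacetyl group in the trifluoroacetyl member, joined through its carbonyl carbon. On both sides it sits on C6, itself an atom whose bonds change, next to C1 and C3. On the left-hand side C6 is two bonds from S8.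

Lower means further towards the negative; at 1.0 kcal/mol or less apart, two reaction energies are too close to call; one definition serves both members: right-hand side less left-hand side, taken between the separate, relaxed molecules of the two sides; neither the kind of energy nor the medium changes: each number is an electronic reaction energy in the gas phase; at neither level is a structure relaxed again: reactants and products stand as optimised at B3LYP-D3(BJ)/def2-SVP.

At B3LYP-D3(BJ)/def2-SVP the reaction energy of the methoxymethyl member is 13.5 kcal/mol and that of the trifluoroacetyl member 11.5 kcal/mol; the trifluoroacetyl member's reaction energy is the lower of the two, by 2.0 kcal/mol.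

At ωB97M-V/def2-TZVP the methoxymethyl member shows a reaction energy of 21.2 kcal/mol, the trifluoroacetyl member one of 19.0 kcal/mol; the difference comes to 2.2 kcal/mol, and the lower value belongs to the trifluoroacetyl member.

The trifluoroacetyl member's reaction energy less the methoxymethyl member's equals the energy of an exchange on paper, in which the trifluoroacetyl member's reaction runs forwards and the methoxymethyl member's backwards.

The step from B3LYP-D3(BJ)/def2-SVP to ωB97M-V/def2-TZVP changes the reaction energy of the methoxymethyl member by +7.7 kcal/mol and that of the trifluoroacetyl member by +7.5 kcal/mol; with its sign, the difference is -2.0 kcal/mol before and -2.2 kcal/mol after the change, 0.2 kcal/mol apart.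

For 438 counted pairs from 294 reactions of the class, the median sizes are 9.0 kcal/mol for the shift of a reaction energy and 0.7 kcal/mol for the change of a difference; in eight pairs out of ten the change stays at 1.4 kcal/mol or less; for the 330 pairs that can be ranked at B3LYP-D3(BJ)/def2-SVP, the ranking at ωB97M-V/def2-TZVP is the same in 295, reversed in none and too close to call in 35; the pairs counted for the class include this pair.

For a pair of the class that was not counted, no correction is applied: the difference at B3LYP-D3(BJ)/def2-SVP is taken over at ωB97M-V/def2-TZVP, and eight times out of ten that misses by 1.4 kcal/mol or less; in 295 of the 330 ranked pairs the lower member stays the same; for a single reaction energy the median shift is 9.0 kcal/mol: at least twice a difference's 0.7 kcal/mol; the accuracy of either level is not what these counts test.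

This pair's own difference changes by 0.2 kcal/mol between the two settings, within the rule's 1.4 kcal/mol; and the trifluoroacetyl member keeps the lower reaction energy from B3LYP-D3(BJ)/def2-SVP to ωB97M-V/def2-TZVP.

How often such an estimate holds was counted on some computed cases of the class; for further cases it may hold less often.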